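Notes on this step, starting at the reactant end of the path, with the open-chain molecule. The reaction as drawn: `C/[CH:3]=[CH:4]/[CH:7]=[CH:2]\[C:9](Oc1ccccc1)=[C:8]=O>>C[C@H:3]1[CH:4]=[CH:7][CH:2]=[C:9](Oc2ccccc2)[C:8]1=O`. As drawn, from left to right, this step is a six-electron ring closure of a dienylketene to a cyclohexa-2,4-dienone.

Reading the reactant along its carbons: a methyl group sits on C3, C3 and C4 share a double bond, C4 and C7 a single bond, C7 and C2 a double bond, C2 and C9 a single bond, and C9 and C8 a double bond. C8 also carries a double bond to oxygen: this is the ketene carbon. The phenoxy group sits on C9. So the run of six carbons has C3 and C8 at its two ends.

The product has a six-membered ring. C8-C3 is the new bond, and it closes that ring. No bond breaks. The double bonds of the chain sit elsewhere in the product: C9-C2 rises to a double bond, C7-C4 rises to a double bond, C8-C9 drops to a single bond, C2-C7 drops to a single bond, and C4-C3 drops to a single bond. The oxygen on C8 stays as a carbonyl, and the phenoxy group stays on C9. C3 keeps its methyl group and now has four different neighbours: hydrogen, the methyl carbon, C4 and C8. The benzene ring of the phenoxy group is drawn alike on both sides.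

Conventions for these notes: the level is B3LYP-D3(BJ)/def2-SVP in the gas phase and the energies are given in electronic energy, unless something else is named; a barrier is counted from the minimum at the reactant end of the path. Also, by bond order is meant the Wiberg bond order in the IAO basis.

Now the path, with one bond to keep in view, C8-C3. Where does the transition state lie? The transition state comes at 29% of the stretch of the path in which the bonds change. How far has the bond change come there? Judged by how far the bond change has come at the transition state, 19% (under 40% early, over 60% late), the transition state is early; the per cent of the stretch says where it lies on the way, which is another measure.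

Now C8-C3 at that spot. 29% into the stretch of the path in which the bonds change, the electronic energy at B3LYP-D3(BJ)/def2-SVP in the gas phase stands at 1.8 kcal/mol above the minimum at the reactant end of the path; C8-C3 is 2.32 Å long (bond order 0.21).

How high is the barrier? The calculation finds a barrier in electronic energy above the minimum at the reactant end of the path at B3LYP-D3(BJ)/def2-SVP in the gas phase that comes to 1.8 kcal/mol. Beside it stands a barrier in electronic energy above the minimum at the reactant end of the path at ωB97M-V/def2-TZVP//B3LYP-D3(BJ)/def2-SVP in the gas phase that comes to 4.6 kcal/mol. The path runs in one stage.

Then the same bond, C8-C3, once more. 76% into the stretch of the path in which the bonds change, the electronic energy at B3LYP-D3(BJ)/def2-SVP in the gas phase stands at 13.4 kcal/mol below the minimum at the reactant end of the path; C8-C3 is 1.82 Å long (bond order 0.77).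

The point at 76% of that stretch is not the path's end: its energy stands 22.9 kcal/mol above the minimum at the product end of the path. For the whole step there is a reaction energy of -36.3 kcal/mol in electronic energy between the minima at the two ends of the path at B3LYP-D3(BJ)/def2-SVP in the gas phase.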